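Look at the reactant `[NH2:2][c:1]1co[c:6](=O)[nH:3]1` with me, and start with what is drawn. You have a five-membered ring that holds one oxygen atom and one nitrogen atom, N3, which carries a hydrogen of its own. Between these two ring heteroatoms sits C6, and C6 bears the carbonyl oxygen outside the ring. On the other side of N3 stands C1, and C1 carries the amino group: N2 with its two hydrogens, one of them H2. With labels the whole step reads `O=[c:6]1oc[c:1]([NH2:2])[nH:3]1>>[O-][C+:6]1OC=[C:1]([NH-:2])[NH2+:3]1`.

What has to happen? N2-H2 breaks and N3-H2 forms. The hydrogen leaves the amino nitrogen and lands on the ring nitrogen, and C1 is the one atom that joins the two. What do the formal charges say about the product `[NH-:2][C:1]1=CO[C+:6]([O-])[NH2+:3]1`? N2 is drawn with a negative charge, N3 now holds two hydrogens and a positive charge, C6 is drawn positive and its outer oxygen negative. You see four charged atoms where the reactant was drawn with none.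

Now the questions that the drawing leaves open. How high is the barrier for this hydrogen shift? And how far does that number differ when the energy of the same stationary points is taken at another level? A convention comes before any energy: barriers are counted from the minimum at the reactant end of the path; unless something else is named they are given in electronic energy, in the gas phase, at B3LYP-D3(BJ)/def2-SVP.

Begin with the shifts. What does the dispersion term do here? In the calculation, at B3LYP-D3(BJ)/def2-SVP, in electronic energy, the D3(BJ) dispersion term moves the barrier, counted from the minimum at the reactant end of the path, by 0.6 kcal/mol, which counts as about the same. And the step to the other named level? Here you find that going from B3LYP-D3(BJ)/def2-SVP to ωB97M-V/def2-TZVP//B3LYP-D3(BJ)/def2-SVP, in electronic energy in the gas phase, moves the barrier, counted from the minimum at the reactant end of the path, by 0.3 kcal/mol, which counts as about the same.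

Only now the barriers themselves, in the same order of levels. For the level that found the structures, the climb comes out as a barrier of 79.7 kcal/mol in electronic energy above the minimum at the reactant end of the path at B3LYP-D3(BJ)/def2-SVP in the gas phase. With the dispersion term left out, the computed value is a barrier of 80.3 kcal/mol in electronic energy above the minimum at the reactant end of the path at B3LYP/def2-SVP//B3LYP-D3(BJ)/def2-SVP in the gas phase. The third level yields a barrier of 80.0 kcal/mol in electronic energy above the minimum at the reactant end of the path at ωB97M-V/def2-TZVP//B3LYP-D3(BJ)/def2-SVP in the gas phase.

What about the energy of the product end? Take the three levels once again in turn. The level of the structures has a reaction energy of 58.4 kcal/mol in electronic energy between the minima at the two ends of the path at B3LYP-D3(BJ)/def2-SVP in the gas phase. Next stands a reaction energy of 58.9 kcal/mol in electronic energy between the minima at the two ends of the path at B3LYP/def2-SVP//B3LYP-D3(BJ)/def2-SVP in the gas phase. The last entry for you to write down is a reaction energy of 58.0 kcal/mol in electronic energy between the minima at the two ends of the path at ωB97M-V/def2-TZVP//B3LYP-D3(BJ)/def2-SVP in the gas phase.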